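Consider the groups around the reacting atoms in `[CH2:9]=[N+:8]=[N-:1].C[C:7]#[C:3]c1ccc([N+](=O)[O-])cc1>>C[C:7]1=[C:3](c2ccc([N+](=O)[O-])cc2)[N:1]=[N:8][CH2:9]1`. C9 carries two hydrogens and is bonded to N8, the central nitrogen of the chain; N1 is the terminal nitrogen, bonded to N8 alone. On the alkyne, C7 bears a methyl group, and C3 bears a phenyl ring with a nitro group para to the alkyne. Two bonds form, C9-C7 and N1-C3. C9-N8 drops to a single bond, and C7-C3, drawn as a triple bond on the left, is drawn as a double bond on the right. The product holds a ring of five atoms.

The step drawn here, read from left to right, is a 1,3-dipolar cycloaddition of a diazo compound to an alkyne.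

What a quoted barrier refers to needs care in this case. How high does the saddle point stand above the molecules that enter the step? From which starting point is that height counted? How far does the number move when the level of theory or the medium changes?

Here the level is ωB97M-V/def2-TZVP//B3LYP-D3(BJ)/def2-SVP in the gas phase, energies are told in electronic energy and a barrier is measured from the separated molecules, save where something else is named. On this convention the step faces a barrier that comes to 17.8 kcal/mol in electronic energy above the separated molecules at ωB97M-V/def2-TZVP//B3LYP-D3(BJ)/def2-SVP in the gas phase.

The two molecules can also meet before they react. The same saddle point then carries a barrier that comes to 21.3 kcal/mol in electronic energy above the complex of the two partners at ωB97M-V/def2-TZVP//B3LYP-D3(BJ)/def2-SVP in the gas phase. The distance between the two zeros has its own number: counted from the complex of the two partners the barrier in electronic energy at B3LYP-D3(BJ)/def2-SVP in the gas phase is 4.9 kcal/mol higher than counted from the separated molecules. One caution: in a basis of this size each partner borrows the other's basis functions once the two are close, which lowers the complex and the transition state by a few kcal/mol against the separated molecules (basis-set superposition).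

The next question concerns the level of theory, with the structures held fixed. Level after level on the same structures (the saddle point and the minima on both sides, from B3LYP-D3(BJ)/def2-SVP), the barrier in electronic energy above the separated molecules in the gas phase reads 13.7 kcal/mol at B3LYP-D3(BJ)/def2-SVP, 17.9 kcal/mol at B3LYP/6-31G(d), 15.4 kcal/mol at B3LYP-D3(BJ)/def2-TZVP, 15.7 kcal/mol at M06-2X/6-31G(d) and 17.8 kcal/mol at ωB97M-V/def2-TZVP. Each change can also be set against the level of the geometries. To begin with, going from B3LYP-D3(BJ)/def2-SVP to B3LYP/6-31G(d)//B3LYP-D3(BJ)/def2-SVP, in electronic energy in the gas phase, raises the barrier, counted from the separated molecules, by 4.2 kcal/mol. Next, going from B3LYP-D3(BJ)/def2-SVP to B3LYP-D3(BJ)/def2-TZVP//B3LYP-D3(BJ)/def2-SVP, in electronic energy in the gas phase, raises the barrier, counted from the separated molecules, by 1.7 kcal/mol. For the remaining comparison, going from B3LYP-D3(BJ)/def2-SVP to M06-2X/6-31G(d)//B3LYP-D3(BJ)/def2-SVP, in electronic energy in the gas phase, raises the barrier, counted from the separated molecules, by 2.0 kcal/mol.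

And the medium? In the calculation, the barrier, counted from the separated molecules, falls by 1.4 kcal/mol on the way from the gas phase into the SMD (solvation model based on density) continuum model of acetonitrile, at B3LYP-D3(BJ)/def2-SVP, in electronic energy. Turning to the other solvent, the barrier, counted from the separated molecules, moves by 0.4 kcal/mol on the way from the gas phase into a conductor-like polarizable continuum model of toluene, at B3LYP-D3(BJ)/def2-SVP, in electronic energy: the two values count as about the same. Finally, the barrier, counted from the separated molecules, moves by 0.4 kcal/mol on the way from the gas phase into the SMD (solvation model based on density) continuum model of toluene, at B3LYP-D3(BJ)/def2-SVP, in electronic energy: the two values count as about the same.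

Where does the step lead? The step shows a -47.7 kcal/mol reaction energy in electronic energy between the minima at the two ends of the path at B3LYP-D3(BJ)/def2-SVP in the gas phase. The step has a -51.5 kcal/mol reaction energy in electronic energy between the minima at the two ends of the path at ωB97M-V/def2-TZVP//B3LYP-D3(BJ)/def2-SVP in the gas phase.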